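Two bonds have to form in `O=c1o[cH:2][cH:1][cH:7][cH:6]1.CS/[CH:3]=[CH:5]/C>>CS[C@@H:3]1[C@@H:2]2OC(=O)[C@@H:6]([CH:7]=[CH:1]2)[C@H:5]1C`: C6-C5 and C2-C3. No bond is drawn as breaking outright. In the same step C5-C3 drops to a single bond, C1-C2 and C6-C7 drop to single bonds, and C7-C1 rises to a double bond. Reading the atoms: C2 is bonded to the ring oxygen of the pyrone, C6 to the carbonyl carbon, and the alkene carries the methylthio group on C3 and the methyl group on C5. C2 therefore ends up bonded to the sulfur-bearing carbon and C6 to the methyl-bearing carbon, while the ring oxygen and the carbonyl carbon stay as a bridge between C2 and C6. The new carbocycle in the product has six carbon atoms.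

The step drawn here, read from left to right, is a Diels-Alder reaction of a 2-pyrone with an alkene.

What I want pinned down for later: how high is the barrier of this one saddle point, and which number do I mean when I write "the barrier"? Does the answer shift with the kind of energy? Does it shift with the place where the count starts? And what does the step deliver at the other end of the path?

The baseline: unless something else is named, an energy here is an electronic energy at ωB97M-V/def2-TZVP on geometries from B3LYP-D3(BJ)/def2-SVP in the gas phase and a barrier is counted from the separated molecules. This saddle point has a barrier that comes to 22.7 kcal/mol above the separated molecules, in electronic energy at ωB97M-V/def2-TZVP//B3LYP-D3(BJ)/def2-SVP in the gas phase.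

Now the ladder of energy kinds, one rung at a time, keeping the same zero. The next rung carries a barrier that comes to 24.4 kcal/mol above the separated molecules, in electronic energy with zero-point energy at ωB97M-V/def2-TZVP//B3LYP-D3(BJ)/def2-SVP in the gas phase. Then comes a barrier that comes to 23.6 kcal/mol above the separated molecules, in enthalpy at ωB97M-V/def2-TZVP//B3LYP-D3(BJ)/def2-SVP in the gas phase. The free-energy rung brings a barrier that comes to 38.4 kcal/mol above the separated molecules, in free energy (harmonic, 1 atm) at ωB97M-V/def2-TZVP//B3LYP-D3(BJ)/def2-SVP in the gas phase. The treatment of the low modes then brings a barrier that comes to 38.7 kcal/mol above the separated molecules, in free energy (low modes after Grimme, 1 atm) at ωB97M-V/def2-TZVP//B3LYP-D3(BJ)/def2-SVP in the gas phase.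

One more choice remains on this ladder. The standard state of a free energy is the reference concentration at which every dissolved species is counted. On that footing the harmonic count has a barrier that comes to 36.5 kcal/mol above the separated molecules, in free energy (harmonic, 1 M) at ωB97M-V/def2-TZVP//B3LYP-D3(BJ)/def2-SVP in the gas phase. The low-mode count has a barrier that comes to 36.8 kcal/mol above the separated molecules, in free energy (low modes after Grimme, 1 M) at ωB97M-V/def2-TZVP//B3LYP-D3(BJ)/def2-SVP in the gas phase.

All of that starts from the separated molecules. The other zero is the complex that the two partners form. From it, the calculation finds a barrier that comes to 29.9 kcal/mol above the complex of the two partners, in electronic energy at ωB97M-V/def2-TZVP//B3LYP-D3(BJ)/def2-SVP in the gas phase. The free-energy counterpart on this zero is a barrier that comes to 34.0 kcal/mol above the complex of the two partners, in free energy (harmonic, 1 atm) at ωB97M-V/def2-TZVP//B3LYP-D3(BJ)/def2-SVP in the gas phase. With the low modes treated after Grimme, the saddle point has a barrier that comes to 32.7 kcal/mol above the complex of the two partners, in free energy (low modes after Grimme, 1 atm) at ωB97M-V/def2-TZVP//B3LYP-D3(BJ)/def2-SVP in the gas phase.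

How far apart do the two zeros lie? Counted from the complex of the two partners the barrier in electronic energy at B3LYP-D3(BJ)/def2-SVP in the gas phase is 9.7 kcal/mol higher than counted from the separated molecules. One caution: in a basis of this size each partner borrows the other's basis functions once the two are close, which lowers the complex and the transition state by a few kcal/mol against the separated molecules (basis-set superposition).

Where does the step lead? The step has a -21.5 kcal/mol reaction energy between the minima at the two ends of the path, in electronic energy at ωB97M-V/def2-TZVP//B3LYP-D3(BJ)/def2-SVP in the gas phase. The path shows a -14.4 kcal/mol reaction energy between the minima at the two ends of the path, in electronic energy at B3LYP-D3(BJ)/def2-SVP in the gas phase.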